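Bonds to make in `[F:8][C:4][F:3].CCOC(C)(C)[C:6]#[CH:9]>>CCOC(C)(C)[C:6]1=[CH:9][C@:4]1([F:8])[F:3]`: C4-C9 and C4-C6, both from the carbene carbon C4, which carries F8 and F3, to the two carbons of the alkyne. Nothing is drawn as breaking. C9 is the terminal carbon with its hydrogen; C6 holds the carbon that bears two methyl groups and the ethoxy group. C9-C6 is drawn triple on the left and double on the right, and the product holds a three-membered ring. The step drawn here, read from left to right, is an addition of a singlet carbene to an alkyne (a cyclopropene forms).

Questions for future me: how high is the barrier of this step? What happens to the number for that one saddle point when the kind of energy changes? How far do the treatment of soft vibrations and the standard state move it? Where does the step end up?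

Before any number, the convention: energies are given in electronic energy at ωB97M-V/def2-TZVP//B3LYP-D3(BJ)/def2-SVP in the gas phase, unless something else is named, and a barrier is counted from the separated molecules. Start with the bare electronic energy: the saddle point stands at a barrier in electronic energy above the separated molecules at ωB97M-V/def2-TZVP//B3LYP-D3(BJ)/def2-SVP in the gas phase that comes to 11.9 kcal/mol. Zero-point energy is the next layer, and with it the step shows a barrier in electronic energy with zero-point energy above the separated molecules at ωB97M-V/def2-TZVP//B3LYP-D3(BJ)/def2-SVP in the gas phase that comes to 12.5 kcal/mol. For enthalpy, the calculation has a barrier in enthalpy above the separated molecules at ωB97M-V/def2-TZVP//B3LYP-D3(BJ)/def2-SVP in the gas phase that comes to 12.2 kcal/mol. Free energy is the next stop, and its harmonic form gives a barrier in free energy (harmonic, 1 atm) above the separated molecules at ωB97M-V/def2-TZVP//B3LYP-D3(BJ)/def2-SVP in the gas phase that comes to 23.4 kcal/mol. Worth keeping as a shift too: going from electronic energy to free energy (harmonic, 1 atm) at B3LYP-D3(BJ)/def2-SVP in the gas phase raises the barrier, counted from the separated molecules, by 11.5 kcal/mol.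

Now the soft vibrations. The treatment for them takes each vibration's entropy between that of a harmonic oscillator and that of a free rotor, the softer the vibration the closer to the rotor, while every other term stays harmonic. With that treatment, free energy shows a barrier in free energy (low modes after Grimme, 1 atm) above the separated molecules at ωB97M-V/def2-TZVP//B3LYP-D3(BJ)/def2-SVP in the gas phase that comes to 24.4 kcal/mol.

The standard state is the last item on my list. For the harmonic treatment, the calculation has a barrier in free energy (harmonic, 1 M) above the separated molecules at ωB97M-V/def2-TZVP//B3LYP-D3(BJ)/def2-SVP in the gas phase that comes to 21.5 kcal/mol. With the low modes after Grimme, the same change of standard state leaves a barrier in free energy (low modes after Grimme, 1 M) above the separated molecules at ωB97M-V/def2-TZVP//B3LYP-D3(BJ)/def2-SVP in the gas phase that comes to 22.5 kcal/mol.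

Now to where the step leads, the cyclopropene `CCOC(C)(C)C1=CC1(F)F`. The step has a reaction energy of -48.5 kcal/mol in electronic energy between the minima at the two ends of the path at ωB97M-V/def2-TZVP//B3LYP-D3(BJ)/def2-SVP in the gas phase. The path shows a reaction energy of -53.5 kcal/mol in electronic energy between the minima at the two ends of the path at B3LYP-D3(BJ)/def2-SVP in the gas phase.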